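What happens to the atoms in this step, `Br[C:9]#[N+:2][O-:1].CS(=O)(=O)[C:4]#[N:8]>>CS(=O)(=O)[c:4]1[o:1][n:2][c:9](Br)[n:8]1`?

As drawn, from left to right, this step is a 1,3-dipolar cycloaddition of a nitrile oxide to a cyano group.

Start with what sits on the reacting atoms. In the nitrile oxide `Br[C:9]#[N+:2][O-:1]`, C9 bears a bromine atom and is triple-bonded to N2, and N2 is bonded to O1; the formal positive charge stands on N2 and the formal negative charge on O1. In the cyano compound `CS(=O)(=O)[C:4]#[N:8]`, C4 bears a methylsulfonyl group, whose sulfur carries a methyl group and two oxygens, and C4 is triple-bonded to N8.

Two bonds form. C9-N8 joins the bromine-bearing carbon to the cyano nitrogen, and O1-C4 joins the oxygen of the nitrile oxide to the cyano carbon. The nitrile oxide brings three ring atoms, O1, N2 and C9, and the cyano compound brings two, C4 and N8. The product `CS(=O)(=O)[c:4]1[o:1][n:2][c:9](Br)[n:8]1` is a five-membered ring that runs O1, N2, C9, N8, C4, and it carries no formal charges. C9-N2 and N8-C4, drawn triple on the left, are ring bonds on the right.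

No structure was relaxed in a solvent model: each such model acts on the gas-phase geometries as they are; all barriers rest on electronic energies from B3LYP-D3(BJ)/def2-SVP; each barrier stands above the separated molecules. This step has a barrier of 4.5 kcal/mol in the gas phase and one of 8.1 kcal/mol in a conductor-like polarizable continuum model of acetonitrile; the shift with the change of medium is +3.6 kcal/mol. Looking at all 66 counted steps of this class, the median shift of the barrier is +3.7 kcal/mol; eight of ten lie between +2.7 kcal/mol and +5.1 kcal/mol; this step belongs to those counted and lies within that span. When a further step of the class is taken up, the class's rule gives that step's barrier in the conductor-like model of acetonitrile as the one in the gas phase plus 3.7 kcal/mol, the margin being 1.4 kcal/mol (so far does the span reach from its median); the margin speaks of the shift alone and leaves open whether the continuum model is right. On the present step 4.5 kcal/mol plus 3.7 kcal/mol comes out at 8.2 kcal/mol, and the calculation in the conductor-like model of acetonitrile has 8.1 kcal/mol, and that leaves 0.1 kcal/mol, inside the margin; had nothing been added, 3.6 kcal/mol would lie between the two.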